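Start with the drawing: `C[Si](C)(C)O/[C:5](=[CH:2]/[O:6][C:3](C)=O)[C:1](C)=[O:4]>>C[Si](C)(C)O/[C:5]([CH:2]=[O:6])=[C:1](\C)[O:4][C:3](C)=O`. On the left, C5 carries the trimethylsilyloxy group and a double bond to C2. C2 holds O6, and O6 holds the acetyl carbon C3. C1 sits on C5 with its methyl group and the ketone oxygen O4. On the right, C3 sits on O4 and C2 is an aldehyde carbon. O4-C3 is the new bond and O6-C3 breaks. C2-O6 rises to a double bond, C1-C5 rises to a double bond, O4-C1 drops to a single bond and C5-C2 drops to a single bond.

The step drawn here, read from left to right, is a 1,5-shift of an acyl group between the two oxygens of an enol ester of a 1,3-dicarbonyl compound.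

The forecaster reasoned that C3 would be bonded to both oxygens at once in the transition state. It thought the carbonyl oxygen of the acetyl group and the silyloxy group on C5 would both ease that passage. It judged that making one bond and breaking another at the acyl carbon, in a ring forced to twist, would outweigh that help. For the two ends, the forecaster argued that turning a ketone into an aldehyde should cost energy. It reasoned that the extra substitution on the alkene should give part of that back. The forecaster concluded that the product should be slightly less stable than the reactant.

Now the energies. What follows is electronic energy at ωB97M-V/def2-TZVP on geometries from B3LYP-D3(BJ)/def2-SVP in the gas phase wherever nothing else is named, with each barrier counted from the reactant at its lowest located minimum. The step has a barrier in electronic energy above the reactant at its lowest located minimum at ωB97M-V/def2-TZVP//B3LYP-D3(BJ)/def2-SVP in the gas phase that comes to 19.3 kcal/mol. The blind forecast of 31.0 kcal/mol for the barrier in electronic energy above the reactant at its lowest located minimum at ωB97M-V/def2-TZVP//B3LYP-D3(BJ)/def2-SVP in the gas phase was 11.7 kcal/mol too high.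

The minimum at the reactant end of the path is a second place to start the count, and from there the step shows a barrier in electronic energy above the minimum at the reactant end of the path at ωB97M-V/def2-TZVP//B3LYP-D3(BJ)/def2-SVP in the gas phase that comes to 17.9 kcal/mol.

Next come other methods on the same structures, and the barrier in electronic energy above the reactant at its lowest located minimum in the gas phase, always with the saddle point and the minima on both sides as optimised at B3LYP-D3(BJ)/def2-SVP, comes to 18.6 kcal/mol at B3LYP-D3(BJ)/def2-SVP, 21.8 kcal/mol at M06-2X/def2-TZVP, 19.6 kcal/mol at ωB97X-D/6-311+G(d,p), 20.0 kcal/mol at ωB97X-D/def2-TZVP and 19.3 kcal/mol at ωB97M-V/def2-TZVP. Set against the geometry's own method, in electronic energy in the gas phase, the change from B3LYP-D3(BJ)/def2-SVP to M06-2X/def2-TZVP//B3LYP-D3(BJ)/def2-SVP raises the barrier, counted from the reactant at its lowest located minimum, by 3.2 kcal/mol. Likewise, in electronic energy in the gas phase, the change from B3LYP-D3(BJ)/def2-SVP to ωB97X-D/def2-TZVP//B3LYP-D3(BJ)/def2-SVP raises the barrier, counted from the reactant at its lowest located minimum, by 1.4 kcal/mol. And in electronic energy in the gas phase, the change from B3LYP-D3(BJ)/def2-SVP to ωB97X-D/6-311+G(d,p)//B3LYP-D3(BJ)/def2-SVP moves the barrier, counted from the reactant at its lowest located minimum, by 1.0 kcal/mol, which counts as about the same.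

Where does the step lead? The path closes with a reaction energy of 0.2 kcal/mol in electronic energy between the minima at the two ends of the path at ωB97M-V/def2-TZVP//B3LYP-D3(BJ)/def2-SVP in the gas phase. Its ends also show a reaction energy of -0.2 kcal/mol in electronic energy between the minima at the two ends of the path at B3LYP-D3(BJ)/def2-SVP in the gas phase. The calculation also finds a reaction energy of 1.3 kcal/mol in electronic energy between the separate, relaxed molecules of the two sides at ωB97M-V/def2-TZVP//B3LYP-D3(BJ)/def2-SVP in the gas phase. The blind forecast of 2.0 kcal/mol for the reaction energy in electronic energy between the separate, relaxed molecules of the two sides at ωB97M-V/def2-TZVP//B3LYP-D3(BJ)/def2-SVP in the gas phase was 0.7 kcal/mol too high, which counts as a hit.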